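The ring of atoms in which the bonds change is read from the reaction `[N-:8]=[N+:3]=[O:4].Clc1ccccc1C[C:2]#[CH:5]>>Clc1ccccc1C[c:2]1[n:8][n:3][o:4][cH:5]1`. The step drawn here, read from left to right, is a 1,3-dipolar cycloaddition of nitrous oxide to an alkyne. At the saddle point the reacting atoms N8, N3, O4, C5 and C2 form a ring of five atoms. Nitrous oxide, `[N-:8]=[N+:3]=[O:4]`, is an open chain of three atoms, drawn with a double bond N3-N8 and a double bond O4-N3. The end atom N8 carries a formal negative charge and the middle atom N3 a formal positive charge, and O4, at the other end, carries no formal charge. The alkyne `[CH:5]#[C:2]Cc1ccccc1Cl` has its triple bond between C2 and C5. C5 is the terminal carbon and bears a hydrogen. C2 bears a methylene group, which links it to a benzene ring with a chlorine on the ring carbon next to the point of attachment. The two ends of the chain meet the two alkyne carbons: O4-C5 forms at the carbon with the hydrogen, and N8-C2 forms at the carbon with the methylene group. These new bonds close the ring of the product `Clc1ccccc1C[c:2]1[cH:5][o:4][n:3][n:8]1`, which also takes in C5-C2, O4-N3 and N3-N8 as ring bonds. Both barriers start from the separated molecules; B3LYP-D3(BJ)/def2-SVP is the level of geometries, harmonic frequencies and energies alike; the gases are ideal, 1 atm each, 298.15 K; in this class two molecules meet at the saddle point. From electronic to Gibbs free energy a barrier adds three changes: zero-point energy, thermal enthalpy, and entropy times minus the temperature. The electronic barrier of this step, 23.9 kcal/mol, becomes 34.7 kcal/mol in free energy: the correction amounts to +10.8 kcal/mol. Taken alone the entropy term amounts to +10.7 kcal/mol; joining two freely moving molecules into one unit at the saddle point trades translation and rotation for vibration. With 119 of the class's steps counted the median correction is +11.0 kcal/mol; four in five range from +10.5 kcal/mol to +12.3 kcal/mol; the step told here lies inside that range. To estimate a further step of this class, add 11.0 kcal/mol to its electronic barrier and expect to be within 1.3 kcal/mol, as for at least four in five counted steps. Applied here the rule yields 34.9 kcal/mol, the calculation 34.7 kcal/mol; that leaves 0.2 kcal/mol, which is inside the margin.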